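The bonds to make and break stand in `CCC[CH2:4]/[CH:10]=[CH:8]\[CH:7]=[CH:2]/[CH:9]=[CH2:5]>>CCC\[CH:4]=[CH:10]/[CH:8]=[CH:7]\[CH:2]=[CH:9]/[CH3:5]`: H4-C5 forms and H4-C4 breaks. C4 carries the propyl chain, and C5 is the methylene end of the chain of three double bonds. Around them, C4-C10, C8-C7 and C2-C9 rise to double bonds, and C10-C8, C7-C2 and C9-C5 drop to single bonds. The step drawn here, read from left to right, is a [1,7]-sigmatropic hydrogen shift.

How high is the saddle point between these two structures, and what does "the barrier" mean for it? The level is ωB97M-V/def2-TZVP//B3LYP-D3(BJ)/def2-SVP in the gas phase and the energies are given in electronic energy, unless something else is named; a barrier is counted from the reactant at its lowest located minimum. For this shift, the calculation finds a barrier in electronic energy above the reactant at its lowest located minimum at ωB97M-V/def2-TZVP//B3LYP-D3(BJ)/def2-SVP in the gas phase that comes to 28.1 kcal/mol.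

What do the vibrations of the molecule do to that figure? Zero-point energy is the vibrational energy that a molecule retains in its lowest vibrational state. With that term included, the calculation arrives at a barrier in electronic energy with zero-point energy above the reactant at its lowest located minimum at ωB97M-V/def2-TZVP//B3LYP-D3(BJ)/def2-SVP in the gas phase that comes to 25.4 kcal/mol. Going from electronic energy to electronic energy with zero-point energy at B3LYP-D3(BJ)/def2-SVP in the gas phase lowers the barrier, counted from the reactant at its lowest located minimum, by 2.7 kcal/mol.

And enthalpy? Here the path shows a barrier in enthalpy above the reactant at its lowest located minimum at ωB97M-V/def2-TZVP//B3LYP-D3(BJ)/def2-SVP in the gas phase that comes to 24.5 kcal/mol. Going from electronic energy to enthalpy at B3LYP-D3(BJ)/def2-SVP in the gas phase lowers the barrier, counted from the reactant at its lowest located minimum, by 3.6 kcal/mol.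

What does free energy make of the same saddle point? The harmonic treatment gives a barrier in free energy (harmonic, 1 atm) above the reactant at its lowest located minimum at ωB97M-V/def2-TZVP//B3LYP-D3(BJ)/def2-SVP in the gas phase that comes to 27.6 kcal/mol. Going from electronic energy to free energy (harmonic, 1 atm) at B3LYP-D3(BJ)/def2-SVP in the gas phase moves the barrier, counted from the reactant at its lowest located minimum, by 0.5 kcal/mol, which counts as about the same. A different treatment of the low modes gives a barrier in free energy (low modes after Grimme, 1 atm) above the reactant at its lowest located minimum at ωB97M-V/def2-TZVP//B3LYP-D3(BJ)/def2-SVP in the gas phase that comes to 26.9 kcal/mol.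

Does the standard state enter? Moving to the molar standard state, the harmonic treatment gives a barrier in free energy (harmonic, 1 M) above the reactant at its lowest located minimum at ωB97M-V/def2-TZVP//B3LYP-D3(BJ)/def2-SVP in the gas phase that comes to 27.6 kcal/mol, and the low-mode treatment gives a barrier in free energy (low modes after Grimme, 1 M) above the reactant at its lowest located minimum at ωB97M-V/def2-TZVP//B3LYP-D3(BJ)/def2-SVP in the gas phase that comes to 26.9 kcal/mol.

From where is each of these barriers counted? Every figure so far starts from the zero named above. The minimum at the reactant end of the path is a starting point of its own. The calculation reports a barrier in electronic energy above the minimum at the reactant end of the path at ωB97M-V/def2-TZVP//B3LYP-D3(BJ)/def2-SVP in the gas phase that comes to 20.1 kcal/mol.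

Where does the step lead? The step has a reaction energy of -5.8 kcal/mol in electronic energy between the minima at the two ends of the path at ωB97M-V/def2-TZVP//B3LYP-D3(BJ)/def2-SVP in the gas phase. The geometry level has a reaction energy of -4.9 kcal/mol in electronic energy between the minima at the two ends of the path at B3LYP-D3(BJ)/def2-SVP in the gas phase.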